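Question: which bonds change when the ring compound in this reaction breaks up, and how high is the barrier of that step?

Reading `C[CH:6](C)[c:8]1[n:3][o:9][c:7](=O)[o:2]1>>C[CH:6](C)[N:3]=[C:8]=[O:2].O=[C:7]=[O:9]` from the left, an isopropyl group sits on C8 through its methine carbon C6. C8 is a ring carbon, and its two ring neighbours are N3 and O2. N3 is joined to O9, O9 to C7 and C7 to O2, so the ring has five members: C8, N3, O9, C7 and O2. C7 stands between the two ring oxygens and also carries a carbonyl oxygen outside the ring. N3 bears no substituent, and the isopropyl group is the one substituent on C8.

Now the right-hand side. It shows two molecules: an isocyanate with the isopropyl group on nitrogen, and carbon dioxide. C6 stands on N3 there, so C6-N3 forms and C6-C8 breaks: the isopropyl group passes from the ring carbon to the neighbouring nitrogen. N3 and O9 end up in different molecules, so N3-O9 breaks. O2 and C7 also end up apart, so C7-O2 breaks. The two cuts in the ring, at N3-O9 and C7-O2, divide it into a piece of three atoms, N3, C8 and O2, and a piece of two, O9 and C7. In the three-atom piece, C8-O2 rises to a double bond, which completes the isocyanate. In the two-atom piece, O9-C7 rises to a double bond, and C7 with its carbonyl oxygen and O9 is carbon dioxide. The two methyl groups on C6 stay where they are.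

No structure was relaxed in a solvent: each number there rests on single points at the gas-phase geometries and is set against the gas phase; energies are electronic, at B3LYP-D3(BJ)/def2-SVP, the barrier counted from the minimum at the reactant end of the path; 0.5 kcal/mol or less counts as about the same.

For this ring cleavage, the calculation finds a barrier of 37.1 kcal/mol in the gas phase.

For acetonitrile, the conductor-like model raises the barrier by 0.9 kcal/mol; SMD raises it by 0.9 kcal/mol.

For toluene, the conductor-like model raises the barrier by 0.5 kcal/mol; SMD raises it by 0.5 kcal/mol: both count as about the same as in the gas phase.

Between the two solvents in the conductor-like model the barrier differs by 0.4 kcal/mol, which counts as about the same.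

The charges are IAO charges.

The labelled atoms are the isopropyl carbon C6 and the five ring atoms as drawn, C8, N3, O9, C7 and O2: at them C6-N3 forms, C6-C8, N3-O9 and C7-O2 break, and C8-O2 and O9-C7 rise to double bonds.

At the transition state the labelled atoms bear 0.34 e more charge, signs aside, than at the reactant end of the path.

In every 100 steps computed alike whose labelled atoms bear over 0.10 e more charge, signs aside, at the transition state, acetonitrile in the conductor-like model lowers the barrier in 64, raises it in 16 and leaves it about the same in 20: this step belongs to the 16 with the higher barrier; in SMD acetonitrile raises this step's barrier.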